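How high is the barrier to turning the amide group of this molecule about its central bond? The structure is `Clc1ccc(cc1)[C@H:2](C(C)C)[C:6](=[O:1])[N:5]([CH3:3])[c:4]1[n:7]ccs1`. What happens here is a turn about the bond from carbon to nitrogen of an N-aryl amide. The moving bond, C6-N5, joins the carbonyl carbon to the amide nitrogen. Both energies and geometries were taken from a neural network potential named OrbMol v2. One drawing serves for start and end alike: every bond persists, and the arrangement about C6-N5 is left open. On one side of the bond, C6 carries O1 and C2, a stereocentre that bears a hydrogen, an isopropyl group and a benzene ring with chlorine at the position opposite its point of attachment. On the other side, N5 carries the methyl carbon C3 and C4, a carbon of a thiazole ring that lies between the ring sulfur and the ring nitrogen N7. The drawing leaves several questions. Which group on N5 faces O1 at each end of the motion? What happens to the length of C6-N5 on the way over the top? Does N5 keep its three bonds in one plane at the saddle point? Does the thiazole ring hold its place on N5 while the amide turns? The shape at the three points comes first. C4 and C3 trade places: C4 is on the side of O1 at the start, C3 at the end. The torsion angle O1-C6-N5-C3 is about 180° at the start, 57° at the saddle and about -5° at the end. At the transition state the dihedral angle O1-C6-N5-C4 comes to -83°; it is about 5° at the start and about -170° at the end. At the transition state C4 and C3 straddle the carbonyl plane and lean toward O1. C6-N5 runs from 1.37 Å at the start to 1.45 Å at the transition state and to 1.39 Å at the end. The angle sum at N5 is 360° at the start, about 350° at the transition state and 358° at the end. At the transition state C6-O1 is 1.20 Å; it is 1.22 Å at the start and 1.21 Å at the end. OrbMol v2 approximates ωB97M-V with def2-TZVPD. C6-C2 stays at 1.52 Å throughout. N5-C4 turns as well on the way: the twist about N5-C4 (zero when flat) goes from about 0° at the start to about 20° at the transition state and to about 65° at the end. The energies belong to these same three points. Barriers count from the starting form, in gas-phase electronic energy, where nothing else is named. The path over the saddle point carries a 15.8 kcal/mol barrier in electronic energy. One starting conformer lies behind the barrier. The second minimum sits 1.4 kcal/mol above the first in electronic energy. The same saddle point gives a return barrier of 14.4 kcal/mol in electronic energy. Thermal corrections to these energies give a free energy barrier of 15.3 kcal/mol at 298 K and one atmosphere (Grimme's treatment of low modes), and the free energy of the step at 298 K comes to 1.0 kcal/mol. Only one of the two paths over the top was calculated.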